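`CC(=O)O/[CH:5]=[CH:1]/[CH:6]=[CH2:2].N#C[CH:4]=[CH2:8]`

What happens to the barrier and the transition state of this ring closure when the group on C4 is a cyano group in one reaction and a methoxycarbonyl group in the other?

Begin with what the two reactions share. The diene is `[CH2:2]=[CH:6]/[CH:1]=[CH:5]/OC(C)=O` in each: C2 is its bare methylene end, and C5, at the other end, carries the acetoxy group. The partner has a methylene end, C8, and an alkene carbon, C4, that carries the group in question. In both reactions C2-C4 and C5-C8 form, C6-C1 rises to a double bond, and C1-C5, C2-C6 and C4-C8 drop to single bonds. Both drawn products contain a six-membered ring. In the calculation both transition states are endo, and in each the reacting atoms form a ring of six atoms.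

Now the one change. The cyano partner is `[CH2:8]=[CH:4]C#N` and the methoxycarbonyl partner is `[CH2:8]=[CH:4]C(=O)OC`. The group stands directly on C4, an atom that gains a bond, and C8 is its neighbour. Three questions open up. How high is the barrier in each member? Does C2-C4, at the carbon bearing the group, look different at the transition state? And does C5-C8, one atom away from the group, look different?

Take the barrier. Energies are given in electronic energy at ωB97M-V/def2-TZVP//B3LYP-D3(BJ)/def2-SVP in the gas phase, unless something else is named, and a barrier is counted from the separated molecules. For this swap of groups, going from the methoxycarbonyl member to the cyano member raises the barrier in electronic energy above the separated molecules at ωB97M-V/def2-TZVP//B3LYP-D3(BJ)/def2-SVP in the gas phase by 2.1 kcal/mol, from 15.8 kcal/mol to 17.9 kcal/mol.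

Next, look inside each transition state, with C2-C4, then C5-C8, then the charges on their four carbons. The charges are IAO charges and the bond orders are of Wiberg's kind, in the IAO basis, at B3LYP-D3(BJ)/def2-SVP. Along the path, the transition state is early in both members. For the two new bonds and those four carbons, the two members are about the same in the share of its change in bond order that C2-C4 has made, the share of its change in bond order that C5-C8 has made, the charge on C2, the charge on C5, the charge on C4 and the charge on C8, all at the transition state.

Where does the step end? The reaction energy in electronic energy between the separate, relaxed molecules of the two sides at ωB97M-V/def2-TZVP//B3LYP-D3(BJ)/def2-SVP in the gas phase for the methoxycarbonyl member, -47.7 kcal/mol, and that for the cyano member, -47.6 kcal/mol, are about the same.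

The barriers can also be read at the level of the geometry optimisation, where the barrier in electronic energy above the separated molecules at B3LYP-D3(BJ)/def2-SVP in the gas phase for the methoxycarbonyl member, 9.3 kcal/mol, is lower than that for the cyano member, 12.0 kcal/mol.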